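`C1CC1[N+:1](=[CH2:7])[O-:8].C/[CH:3]=[CH:4]/C=O`

Two bonds have to be made: C7-C4 forms and O8-C3 forms. None has to be broken outright. I check the drawing. C7-N1 drops to a single bond. C4-C3 drops to a single bond. The atoms C7, N1, O8, C3 and C4 end up in one ring of the product.

Who carries what? In this step partner A is `[CH2:7]=[N+:1]([O-:8])C1CC1`, which bears N1, C7 and O8, and partner B is `C/[CH:3]=[CH:4]/C=O`, which bears C3 and C4. N1 bears a cyclopropyl group. C7 is a bare methylene end. C3 holds a methyl group, and C4 sits next to the aldehyde group. The reacting atoms form a ring of five at the transition state, in an endo arrangement, with the aldehyde carbonyl s-cis to the C4-C3 double bond.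

My questions now. How close are the two pairs of atoms at the saddle point? Where between the two ends does it lie? Which partner hands over electrons? What does the bending cost? How high is the climb?

Distances come up next. The optimised saddle point has C7-C4 at 2.20 Å and O8-C3 at 1.91 Å at the transition state. For scale, the finished ring shows a C7-C4 distance of 1.55 Å at the product end of the path and an O8-C3 distance of 1.45 Å.

Now the bonding itself. A word on terms: by bond order is meant the Wiberg bond order in the IAO basis, by charge the IAO charge, at B3LYP-D3(BJ)/def2-SVP. I find that C7-C4 has covered 37% of the way to its product bond order at the transition state, and that O8-C3 has covered 49% of the way to its product bond order. As for the location, the saddle point is central. Is there a pause anywhere? In the calculation, along the path the bonds change in one stage.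

Which way do the electrons go? I look at the frontier orbitals, where the gap from the HOMO of partner B to the LUMO of partner A at B3LYP-D3(BJ)/def2-SVP, 6.2 eV, is larger than the gap from the HOMO of partner A to the LUMO of partner B at B3LYP-D3(BJ)/def2-SVP, 4.4 eV. The charge count says that partner A has given up 0.07 e of charge at the transition state.

Now energies. The convention: the level is ωB97X-D/def2-SVP//B3LYP-D3(BJ)/def2-SVP in the gas phase and the energies are given in electronic energy, unless something else is named; a barrier is counted from the complex of the two partners. Bending comes into view here, and the electronic distortion energy of partner A at B3LYP-D3(BJ)/def2-SVP in the gas phase, 14.2 kcal/mol, is larger than that of partner B, 13.1 kcal/mol. Against that cost stands an electronic interaction energy of -24.2 kcal/mol between the two distorted partners at the transition state at B3LYP-D3(BJ)/def2-SVP in the gas phase.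

Then the climb. The calculation gives a barrier in electronic energy above the complex of the two partners at ωB97X-D/def2-SVP//B3LYP-D3(BJ)/def2-SVP in the gas phase that comes to 12.3 kcal/mol. Where does the step end? The closed ring is reached with a reaction energy in electronic energy between the minima at the two ends of the path at ωB97X-D/def2-SVP//B3LYP-D3(BJ)/def2-SVP in the gas phase that comes to -24.2 kcal/mol.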